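`C[C:9]#[N+:1][N-:5]/[C:2](C)=[N:4]/c1ccc(C(F)(F)F)cc1`

The bond C9-N4 has to be made in `C[C:9]#[N+:1][N-:5]/[C:2](C)=[N:4]/c1ccc(C(F)(F)F)cc1>>C[c:9]1[n:1][n:5][c:2](C)[n:4]1-c1ccc(C(F)(F)F)cc1`, but what else has to be made or broken, and what does each atom carry?

As drawn, from left to right, this step is a ring closure of an N-imidoyl nitrile imine to a 4H-1,2,4-triazole.

C9-N4 is the one bond that forms, and no bond breaks outright; every other change is a change of bond order between atoms that stay joined. Read the reactant as an open chain of five atoms: C9, N1, N5, C2 and N4, in that sequence. C9 stands at one end, carries a methyl group and is drawn with a triple bond to N1. N1 bears the positive formal charge and N5 the negative one. C2 carries the second methyl group and is drawn with a double bond to N4. N4, at the other end of the chain, carries a phenyl ring with a trifluoromethyl group in the para position.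

The ring closure joins those two ends, C9 and N4. As drawn, C9-N1 drops to a double bond, N5-C2 rises to a double bond, and C2-N4 drops to a single bond. The product is a five-membered ring with no formal charges on N1 or N5. In it C9 bears its methyl group, N1 and the new neighbour N4, and N4 bears three bonds: to C9, to C2 and to the phenyl ring.

Both barriers count from the reactant at its lowest located minimum, at B3LYP-D3(BJ)/def2-SVP in the gas phase, with geometries and harmonic frequencies of that level; in this class one molecule passes through the saddle point. To the electronic barrier is added the change in zero-point energy, the energy that a molecule's vibrations keep even at absolute zero. -0.5 kcal/mol: that is the correction of this step, whose barrier is 5.5 kcal/mol in electronic energy and 5.0 kcal/mol with zero-point energy. -0.5 kcal/mol is the median correction over 33 of the class's steps, and -0.7 kcal/mol to -0.4 kcal/mol holds four in five of them; the step told here lies inside that range. Taking 0.5 kcal/mol off the electronic barrier of each of these steps gave the one with zero-point energy to within 0.2 kcal/mol in at least four cases in five: the margin to keep. Here: 5.0 kcal/mol with the median correction, 5.0 kcal/mol by the calculation: 0.0 kcal/mol apart, inside the margin.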